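`Br[C:6]([CH:2]=[CH2:7])=[CH2:5].C[C:4](C(=O)C(F)(F)F)=[CH2:8]`

The ring in which the bonds change holds six atoms, C7, C2, C6, C5, C4 and C8, and the reaction as drawn shows where they come from: `Br[C:6]([CH:2]=[CH2:7])=[CH2:5].C[C:4](C(=O)C(F)(F)F)=[CH2:8]>>C[C@@:4]1(C(=O)C(F)(F)F)[CH2:5][C:6](Br)=[CH:2][CH2:7][CH2:8]1`. In `[CH2:7]=[CH:2][C:6](=[CH2:5])Br` the chain C5, C6, C2, C7 carries bromine on C6. In `[CH2:8]=[C:4](C)C(=O)C(F)(F)F` C4 bears a methyl group and the trifluoroacetyl group and is double-bonded to C8. Two bonds form, C7-C8 and C5-C4. C2-C6 rises to a double bond, while C7-C2, C6-C5 and C8-C4 each drop to a single bond. The transition state is endo, with the trifluoroacetyl carbonyl group s-cis to the C8-C4 double bond. The step drawn here, read from left to right, is a Diels-Alder reaction.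

How high is the barrier of this saddle point? Which kind of energy is meant when that number is quoted? How far does the number move with the method, and with the medium? Where does the step end?

Nothing can be quoted until its terms are named: the level is ωB97M-V/def2-TZVP//B3LYP-D3(BJ)/def2-SVP in the gas phase, the energies are given in electronic energy and a barrier is counted from the separated molecules, unless something else is named. On those terms the calculation arrives at a barrier of 16.5 kcal/mol at ωB97M-V/def2-TZVP//B3LYP-D3(BJ)/def2-SVP in the gas phase, in electronic energy, above the separated molecules.

What has to be known next is what each further term does. With the zero-point term included, the climb comes out as a barrier of 18.2 kcal/mol at ωB97M-V/def2-TZVP//B3LYP-D3(BJ)/def2-SVP in the gas phase, in electronic energy with zero-point energy, above the separated molecules. Thermal terms then bring a barrier of 17.5 kcal/mol at ωB97M-V/def2-TZVP//B3LYP-D3(BJ)/def2-SVP in the gas phase, in enthalpy, above the separated molecules.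

The free energy of activation is the difference in Gibbs free energy between the saddle point and the separated reactants at a given temperature and standard state. For this step the calculation finds a barrier of 32.0 kcal/mol at ωB97M-V/def2-TZVP//B3LYP-D3(BJ)/def2-SVP in the gas phase, in free energy (harmonic, 1 atm), above the separated molecules. The same passage can be read at the level of the geometries: the barrier, counted from the separated molecules, rises by 15.5 kcal/mol when free energy (harmonic, 1 atm) takes the place of electronic energy at B3LYP-D3(BJ)/def2-SVP in the gas phase. Does the handling of the low modes matter? Their other treatment yields a barrier of 32.7 kcal/mol at ωB97M-V/def2-TZVP//B3LYP-D3(BJ)/def2-SVP in the gas phase, in free energy (low modes after Grimme, 1 atm), above the separated molecules. And the standard state? The harmonic treatment there yields a barrier of 30.1 kcal/mol at ωB97M-V/def2-TZVP//B3LYP-D3(BJ)/def2-SVP in the gas phase, in free energy (harmonic, 1 M), above the separated molecules. The low-mode treatment answers with a barrier of 30.8 kcal/mol at ωB97M-V/def2-TZVP//B3LYP-D3(BJ)/def2-SVP in the gas phase, in free energy (low modes after Grimme, 1 M), above the separated molecules.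

What happens when the method alone changes? One set of structures, the saddle point and the minima on both sides as optimised at B3LYP-D3(BJ)/def2-SVP, gives a barrier in electronic energy above the separated molecules in the gas phase of 8.4 kcal/mol at B3LYP-D3(BJ)/def2-SVP, 19.3 kcal/mol at B3LYP/6-31G(d), 11.1 kcal/mol at PBE0-D3(BJ)/def2-TZVP, 12.5 kcal/mol at ωB97X-D/def2-SVP and 16.5 kcal/mol at ωB97M-V/def2-TZVP. How far does each one stand from the level of the geometries? With B3LYP-D3(BJ)/def2-SVP as the reference, B3LYP/6-31G(d)//B3LYP-D3(BJ)/def2-SVP gives a barrier, counted from the separated molecules, that is 10.9 kcal/mol higher, in electronic energy in the gas phase. Next, with B3LYP-D3(BJ)/def2-SVP as the reference, PBE0-D3(BJ)/def2-TZVP//B3LYP-D3(BJ)/def2-SVP gives a barrier, counted from the separated molecules, that is 2.7 kcal/mol higher, in electronic energy in the gas phase. Likewise, with B3LYP-D3(BJ)/def2-SVP as the reference, ωB97X-D/def2-SVP//B3LYP-D3(BJ)/def2-SVP gives a barrier, counted from the separated molecules, that is 4.1 kcal/mol higher, in electronic energy in the gas phase.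

What does a continuum around the molecules do? Acetonitrile comes first: going from the gas phase to a conductor-like polarizable continuum model of acetonitrile at B3LYP-D3(BJ)/def2-SVP, in electronic energy, lowers the barrier, counted from the separated molecules, by 1.3 kcal/mol, and going from the gas phase to the SMD (solvation model based on density) continuum model of acetonitrile at B3LYP-D3(BJ)/def2-SVP, in electronic energy, lowers the barrier, counted from the separated molecules, by 1.8 kcal/mol. Toluene comes next: going from the gas phase to a conductor-like polarizable continuum model of toluene at B3LYP-D3(BJ)/def2-SVP, in electronic energy, moves the barrier, counted from the separated molecules, by 0.6 kcal/mol: the two values count as about the same, and going from the gas phase to the SMD (solvation model based on density) continuum model of toluene at B3LYP-D3(BJ)/def2-SVP, in electronic energy, moves the barrier, counted from the separated molecules, by 0.5 kcal/mol: the two values count as about the same.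

Where does the step lead? The path shows a -40.0 kcal/mol reaction energy at B3LYP-D3(BJ)/def2-SVP in the gas phase, in electronic energy, between the minima at the two ends of the path. The step delivers a -42.5 kcal/mol reaction energy at ωB97M-V/def2-TZVP//B3LYP-D3(BJ)/def2-SVP in the gas phase, in electronic energy, between the minima at the two ends of the path.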